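A: Seeing `C[C:7]1=[C:4](C)[C:1](=[O:5])[N:2](N)C1` go to `C[C:4](=[C:1]=[O:5])[C:7]1(C)C[N:2]1N`, the forecaster thought of a nitrogen that wanders along a three-carbon chain. N2 sits on the carbonyl carbon C1 and ends up on C7.

B: Let me read the bonds off the drawing. N2-C7 forms, and with the methylene carbon that closes a ring of three atoms. N2-C1 breaks, which opens the old ring and leaves C1 and O5 hanging on C4. What did the forecaster make of the cost?

A: The forecaster reasoned that the bond to be given up is an amide bond, and it reasoned that the nitrogen lone pair stabilizes this bond through the carbonyl group. The amino group on N2 was expected to give the migration no help. The forecaster argued that a three-membered ring costs energy as it closes. The methyl groups on C4 and C7 were expected to change nothing essential. From all this the forecaster concluded that the barrier should lie where shifts of this kind lie when nothing eases them.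

B: And the look of the saddle point?

A: The forecaster judged the product to sit high above the reactant, so it expected a transition state that resembles the product. N2 should then stand close to C7, at a length like that of a finished single bond in a small ring. The bond from N2 to C1 was expected to be stretched a long way.

B: Now the geometry. Which atoms take part?

A: N2, C1, C4 and C7, a ring of four atoms, and the path has a single stage. The calculation gives 1.82 Å for N2-C7 and 1.67 Å for N2-C1 at the transition state. For reference it gives an N2-C1 distance of 1.38 Å at the reactant end of the path and an N2-C7 distance of 1.48 Å at the product end of the path. So at the transition state N2-C7 is longer than the finished single bond to which the forecaster had likened it.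

B: How far have the bonds changed there?

A: A convention comes in here: bond orders are Wiberg bond orders in the IAO basis and charges are IAO charges, at B3LYP-D3(BJ)/def2-SVP. By that count N2-C7 has made 58% of its change in bond order at the transition state, and N2-C1 has made 45% of its change in bond order. On average, the two forming and breaking bonds have made 52% of their change in bond order on average.

B: What does the carbon frame show at that point?

A: The calculation gives a C1-C4 bond order of 1.41 and a C4-C7 bond order of 1.08.

B: Then the energy. From where is it counted?

A: Throughout, barriers are counted from the minimum at the reactant end of the path; unless something else is named they are given in electronic energy, in the gas phase, at ωB97M-V/def2-TZVP//B3LYP-D3(BJ)/def2-SVP. The calculation gives a barrier of 82.5 kcal/mol in electronic energy above the minimum at the reactant end of the path at ωB97M-V/def2-TZVP//B3LYP-D3(BJ)/def2-SVP in the gas phase. For the whole step it gives a reaction energy of 54.9 kcal/mol in electronic energy between the minima at the two ends of the path at ωB97M-V/def2-TZVP//B3LYP-D3(BJ)/def2-SVP in the gas phase.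

B: Does the barrier depend on the functional?

A: The same saddle point gives a barrier in electronic energy above the minimum at the reactant end of the path in the gas phase of 82.4 kcal/mol at B3LYP-D3(BJ)/def2-SVP, 82.7 kcal/mol at M06-2X/def2-TZVP and 82.5 kcal/mol at ωB97M-V/def2-TZVP.

B: Item by item, then. The barrier?

A: On the barrier: the blind forecast of 58.0 kcal/mol for the barrier in electronic energy above the minimum at the reactant end of the path at ωB97M-V/def2-TZVP//B3LYP-D3(BJ)/def2-SVP in the gas phase came out 24.5 kcal/mol too low.

B: The position of the saddle point on the path?

A: On that, the blind forecast that the transition state would be late does not hold: this is a central transition state.

B: The two lengths?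

A: On the new bond: the blind forecast of 1.85 Å for N2-C7 at the transition state came out 0.03 Å too long, which counts as a hit. On the old one: the forecast of 2.15 Å for N2-C1 came out 0.48 Å too long.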